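The forecaster had only the drawing to go on: the starting material `N[C:6](=O)[C@@H:5](N)[CH2:2][OH:9]`, the two fragments it falls into, `C=CN` and `NC(=O)O`, and the list of bonds that change. It had no geometry of the saddle point and no energy of any kind.

The drawing itself says a good deal. The hydroxyl oxygen O9 sits on the methylene carbon C2, C2 is joined to C5, and C5 carries both an amino group and the amide carbon C6. To reach the products, C6-O9 forms, C5-C6 breaks and C2-O9 breaks. C5-C2 rises to a double bond. The hydrogen of the hydroxyl group stays on its oxygen, and no other hydrogen moves. The four reacting atoms C6, C5, C2 and O9 close a ring of four atoms at the transition state.

The forecaster pictured the amide carbon being handed from carbon to oxygen in one motion. It reasoned that a ring this small would align the oxygen lone pair poorly with C6. It thought that the amino group on C5 should help the growing double bond, but that pushing a carbon leaving group off the amide carbon would be costly. It also argued that oxygen would take on positive charge during the attack, since its hydrogen stays put, and that nothing would relieve it. A large barrier was therefore expected. On the geometry, the forecaster reasoned that carbon-carbon cleavage would trail the oxygen attack only slightly, so the breaking bond should be well stretched. The new bond to oxygen was expected to be on its way but not yet made. With making and breaking both guessed to be roughly midway, the forecaster concluded that the transition state would be central.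

Now to the optimised saddle point, which has a single imaginary frequency of 779i cm-1. For the new bond to oxygen it shows a C6-O9 distance of 1.62 Å at the transition state, against a C6-O9 distance of 1.35 Å at the product end of the path. The blind forecast of 1.85 Å for C6-O9 at the transition state was 0.23 Å too long. The carbon-carbon bond starts from a C5-C6 distance of 1.54 Å at the reactant end of the path, and the calculation finds a C5-C6 distance of 1.97 Å at the transition state. For this bond, the forecast of 2.15 Å for C5-C6 was 0.18 Å too long. The third bond of the set goes from a C2-O9 distance of 1.41 Å at the reactant end of the path to a C2-O9 distance of 1.87 Å at the transition state.

Lengths are one yardstick and bond orders another; by bond order is meant the Wiberg bond order in the IAO basis, by charge the IAO charge, at B3LYP-D3(BJ)/def2-SVP. C6-O9 stands at 59% of its change in bond order at the transition state, and C5-C6 stands at 51% of its change in bond order. C2-O9 stands at 54% of its change in bond order. On average the three forming and breaking bonds stand at 55% of their change in bond order. Between C5 and C2 the saddle point carries a C5-C2 bond order of 1.27. As to where the saddle point lies between the two ends, the blind forecast that the transition state would be central holds: the transition state is central.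

That leaves the cost of getting there. A word on bookkeeping: barriers are counted from the minimum at the reactant end of the path; unless something else is named they are given in electronic energy, in the gas phase, at ωB97M-V/def2-TZVP//B3LYP-D3(BJ)/def2-SVP. The two ends of the path are linked by a reaction energy in electronic energy between the minima at the two ends of the path at ωB97M-V/def2-TZVP//B3LYP-D3(BJ)/def2-SVP in the gas phase that comes to -2.4 kcal/mol. The climb to the four-atom ring comes out as a 76.4 kcal/mol barrier in electronic energy above the minimum at the reactant end of the path at ωB97M-V/def2-TZVP//B3LYP-D3(BJ)/def2-SVP in the gas phase. On that height, the blind forecast of 62.0 kcal/mol for the barrier in electronic energy above the minimum at the reactant end of the path at ωB97M-V/def2-TZVP//B3LYP-D3(BJ)/def2-SVP in the gas phase was 14.4 kcal/mol too low.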